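Two bonds form and two break in `COC[S:1]C.C[C:3](=[O:5])[O:7][OH:8]>>COC[S@@:1](C)=[O:8].C[C:3]([OH:5])=[O:7]`: S1-O8 and H8-O5 are new, while O8-H8 and O8-O7 are lost. The two oxygens on C3 also trade places in the drawing: O7-C3 rises to a double bond and C3-O5 drops to a single bond. O8 passes from O7 to S1, and H8 passes from O8 to O5. S1 itself carries a methyl group and a methoxymethyl group on both sides of the arrow. As drawn, from left to right, this step is an oxidation of a sulfide or thiophene at sulfur by a peracid.

All of these changes belong to one step with one saddle point. How high does that saddle point stand? Is its height one number, or does the answer depend on the kind of energy and the level of theory named with it?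

What follows is electronic energy at ωB97M-V/def2-TZVP on geometries from B3LYP-D3(BJ)/def2-SVP in the gas phase wherever nothing else is named, with each barrier counted from the separated molecules. Taken in that convention, the step has a barrier in electronic energy above the separated molecules at ωB97M-V/def2-TZVP//B3LYP-D3(BJ)/def2-SVP in the gas phase that comes to 17.6 kcal/mol.

What happens to this figure as terms join the bare electronic energy, one kind at a time? Zero-point energy comes first, and with it the calculation arrives at a barrier in electronic energy with zero-point energy above the separated molecules at ωB97M-V/def2-TZVP//B3LYP-D3(BJ)/def2-SVP in the gas phase that comes to 17.3 kcal/mol. The enthalpy of activation is the enthalpy of the saddle point minus that of the starting molecules: electronic energy with the zero-point and thermal contributions included. The saddle point then shows a barrier in enthalpy above the separated molecules at ωB97M-V/def2-TZVP//B3LYP-D3(BJ)/def2-SVP in the gas phase that comes to 17.5 kcal/mol. Free energy comes next, at first with every mode harmonic: here the calculation has a barrier in free energy (harmonic, 1 atm) above the separated molecules at ωB97M-V/def2-TZVP//B3LYP-D3(BJ)/def2-SVP in the gas phase that comes to 27.8 kcal/mol. The low modes then receive their own treatment, which brings a barrier in free energy (low modes after Grimme, 1 atm) above the separated molecules at ωB97M-V/def2-TZVP//B3LYP-D3(BJ)/def2-SVP in the gas phase that comes to 29.4 kcal/mol. Last comes the standard state. In the harmonic treatment the figure is now a barrier in free energy (harmonic, 1 M) above the separated molecules at ωB97M-V/def2-TZVP//B3LYP-D3(BJ)/def2-SVP in the gas phase that comes to 26.0 kcal/mol. With the low modes treated as before, the step stands at a barrier in free energy (low modes after Grimme, 1 M) above the separated molecules at ωB97M-V/def2-TZVP//B3LYP-D3(BJ)/def2-SVP in the gas phase that comes to 27.5 kcal/mol.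

The same sequence can also be followed at the level of the geometries, beginning from enthalpy. Going from electronic energy to enthalpy at B3LYP-D3(BJ)/def2-SVP in the gas phase moves the barrier, counted from the separated molecules, by 0.1 kcal/mol, which counts as about the same. Going from electronic energy to free energy (harmonic, 1 atm) at B3LYP-D3(BJ)/def2-SVP in the gas phase raises the barrier, counted from the separated molecules, by 10.3 kcal/mol. Going from electronic energy to free energy (low modes after Grimme, 1 M) at B3LYP-D3(BJ)/def2-SVP in the gas phase raises the barrier, counted from the separated molecules, by 9.9 kcal/mol.

Which figures do other levels attach to the same structures? With the saddle point and the minima on both sides kept as optimised at B3LYP-D3(BJ)/def2-SVP, the barrier in electronic energy above the separated molecules in the gas phase comes to 5.7 kcal/mol at B3LYP-D3(BJ)/def2-SVP, 5.8 kcal/mol at B3LYP-D3(BJ)/6-31G(d), 6.3 kcal/mol at B3LYP-D3(BJ)/def2-TZVP, 10.0 kcal/mol at PBE0-D3(BJ)/def2-SVP and 17.6 kcal/mol at ωB97M-V/def2-TZVP. Three of them can be set directly beside the level of the geometries. Set against B3LYP-D3(BJ)/def2-SVP, B3LYP-D3(BJ)/6-31G(d)//B3LYP-D3(BJ)/def2-SVP moves the barrier, counted from the separated molecules, by 0.0 kcal/mol, which counts as about the same, both in electronic energy in the gas phase. Set against B3LYP-D3(BJ)/def2-SVP, B3LYP-D3(BJ)/def2-TZVP//B3LYP-D3(BJ)/def2-SVP moves the barrier, counted from the separated molecules, by 0.6 kcal/mol, which counts as about the same, both in electronic energy in the gas phase. Set against B3LYP-D3(BJ)/def2-SVP, PBE0-D3(BJ)/def2-SVP//B3LYP-D3(BJ)/def2-SVP raises the barrier, counted from the separated molecules, by 4.2 kcal/mol, both in electronic energy in the gas phase.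

Where does the step lead? The other side of the path holds `COC[S@@:1](C)=[O:8]` and `C[C:3](=[O:7])[OH:5]`, with O8 on S1 and the former H8 on O5. The path ends with a reaction energy in electronic energy between the minima at the two ends of the path at B3LYP-D3(BJ)/def2-SVP in the gas phase that comes to -40.0 kcal/mol. The calculation also records a reaction energy in electronic energy between the minima at the two ends of the path at ωB97M-V/def2-TZVP//B3LYP-D3(BJ)/def2-SVP in the gas phase that comes to -50.9 kcal/mol.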